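`Clc1ccccc1[C:5]#[N+:6][O-:2].CO[C:7]#[CH:1]>>CO[c:7]1[o:2][n:6][c:5](-c2ccccc2Cl)[cH:1]1`

`Clc1ccccc1[C:5]#[N+:6][O-:2].FC(F)(F)[C:7]#[CH:1]>>FC(F)(F)[c:7]1[o:2][n:6][c:5](-c2ccccc2Cl)[cH:1]1`

The two reactions shown share their class: either one, taken from left to right as drawn, is a 1,3-dipolar cycloaddition of a nitrile oxide to an alkyne.

The single change between the two structures is the group on C7: a methoxy group, bound through its oxygen, in the methoxy member, and a trifluoromethyl group, bound through its carbon, in the trifluoromethyl member. Each left-hand side holds two molecules. One is the same in both members: a nitrile oxide whose C5 carries a phenyl ring with a chlorine beside the point of attachment and is triply bonded to N6, which is bonded to O2; N6 bears a formal positive charge and O2 a formal negative charge. The other is a terminal alkyne, in which C1 carries hydrogen and is triply bonded to C7. Each right-hand side holds one neutral molecule with a new ring of five atoms, running O2, N6, C5, C1, C7 and back to O2. In both members the right-hand side has two bonds that the left-hand side lacks: C5-C1 and O2-C7. No pair of atoms bonded on the left-hand side is unbonded on the right-hand side. The triple bonds C5-N6 and C1-C7 are gone, and each of these atom pairs is joined by a bond of the new ring. The formal charges on N6 and O2 are gone as well. On the left-hand side the varied group sits directly on C7, an atom whose bonds change, at one end of the alkyne. On the right-hand side it sits on that same atom, a ring carbon between O2 and C1, outside the ring.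

The four numbers rest on the structures optimised at B3LYP-D3(BJ)/def2-SVP, on which the harmonic frequencies are computed at the same level; a difference of 1.0 kcal/mol or less is too close to call; above that, the lower reaction energy is the more negative or less positive one; for both members the reaction energy is taken between the separate, relaxed molecules of the two sides, right-hand side less left-hand side; the reaction energies compared come from the single level B3LYP-D3(BJ)/def2-SVP, for the gas phase; in the free energies the temperature is 298.15 K and each molecule is an ideal gas at 1 atm; where two molecules become one, the free motion of two is traded for vibration in one, and the entropy so lost puts the reaction energy in free energy above the electronic one. In electronic energy the reaction energy of the methoxy member is -89.4 kcal/mol and that of the trifluoromethyl member -82.2 kcal/mol; the methoxy member's reaction energy is the lower of the two, by 7.2 kcal/mol. In free energy the methoxy member shows a reaction energy of -70.6 kcal/mol, the trifluoromethyl member one of -64.7 kcal/mol; the difference comes to 5.9 kcal/mol, and the lower value belongs to the methoxy member. The difference, the trifluoromethyl member's reaction energy less the methoxy member's, is what a formal exchange would cost or give: the trifluoromethyl member's reaction forwards together with the methoxy member's backwards. Between electronic energy and free energy the shifts in reaction energy are +18.8 kcal/mol for the methoxy member, +17.5 kcal/mol for the trifluoromethyl member; that takes the difference from +7.2 kcal/mol to +5.9 kcal/mol: a change of 1.3 kcal/mol. For this class the count runs over 245 pairs, which draw on 172 reactions: by size, reaction energies shift by 17.8 kcal/mol in the median and differences change by 0.7 kcal/mol; eight in ten differences change by no more than 1.3 kcal/mol; of 156 pairs with a lower member in electronic energy, that member is still the lower in free energy in 143, the other one in none, and the call is too close in 13; this pair is one of the pairs counted for the class. On a further pair from this class, the difference in free energy can be put equal to the one in electronic energy, a rule that is off by 1.3 kcal/mol or less eight times out of ten; of the 156 ranked pairs the ranking survives in 143; single reaction energies are shifted at least twice as much, 17.8 kcal/mol against 0.7 kcal/mol in the median; the accuracy of the harmonic treatment is not what these counts test. Held against that rule, this pair's difference changes by 1.3 kcal/mol, within the rule's 1.3 kcal/mol; and the methoxy member keeps the lower reaction energy from electronic energy to free energy.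

How often such an estimate holds was counted on some computed cases of the class; for further cases it may hold less often.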